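How far have the two new ring bonds come when this step stands at its transition state? Start from the drawing: `CCC(=O)[C:9]#[N+:3][S-:5].Clc1cccc([C:2]#[N:6])c1>>CCC(=O)[c:9]1[n:3][s:5][c:2](-c2cccc(Cl)c2)[n:6]1`. As drawn, from left to right, this step is a 1,3-dipolar cycloaddition of a nitrile sulfide to a cyano group. Partner A is `CCC(=O)[C:9]#[N+:3][S-:5]`, which bears N3, S5 and C9, and partner B is `[N:6]#[C:2]c1cccc(Cl)c1`, which bears C2 and N6. The product carries a five-membered ring. Two bonds have to form, C9-N6 and S5-C2. The ketone group sits on C9 and the chlorinated benzene ring sits on C2, so each new bond has a substituted carbon at one end. The triple bonds C9-N3 and N6-C2 are both drawn in the starting partners, and both of them end up inside the ring. That leaves plain questions for anyone planning this step. Which partner hands electrons to the other? What does it cost to bend each one into shape? How high is the climb, and where does the step end?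

Charges are IAO charges and bond orders are Wiberg bond orders in the IAO basis, at B3LYP-D3(BJ)/def2-SVP. The optimised saddle point has C9-N6 at 2.05 Å and S5-C2 at 2.69 Å at the transition state. How much bond is that? The calculation finds a bond order of 0.31 for C9-N6 and a bond order of 0.23 for S5-C2. Along the path, C9-N6 stands at 24% of its change in bond order, and S5-C2 stands at 20% of its change in bond order. C9-N6 and S5-C2 are about equally far along at the transition state. The transition state is early, and the path runs in one stage. What about the two triple bonds of the partners at that point? They show a bond order of 2.15 for C9-N3 at the transition state and a bond order of 2.56 for N6-C2.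

Which way does charge move between the partners? Partner A has given up 0.04 e of charge at the transition state, and partner B has taken up 0.04 e of charge at the transition state. On the frontier orbitals, the gap from the HOMO of partner A to the LUMO of partner B at B3LYP-D3(BJ)/def2-SVP, 4.6 eV, and the gap from the HOMO of partner B to the LUMO of partner A at B3LYP-D3(BJ)/def2-SVP, 4.7 eV, are about the same.

Next comes the cost of getting both partners into shape. The level is M06-2X/def2-TZVP//B3LYP-D3(BJ)/def2-SVP in the gas phase, the energies are given in electronic energy and a barrier is counted from the complex of the two partners, unless something else is named. The electronic distortion energy of partner B at B3LYP-D3(BJ)/def2-SVP in the gas phase, 5.8 kcal/mol, is smaller than that of partner A, 15.9 kcal/mol. Set against those two costs stands an electronic interaction energy of -17.9 kcal/mol between the two distorted partners at the transition state at B3LYP-D3(BJ)/def2-SVP in the gas phase.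

So how high is the climb? The step has a barrier of 16.0 kcal/mol at M06-2X/def2-TZVP//B3LYP-D3(BJ)/def2-SVP in the gas phase, in electronic energy, above the complex of the two partners. And where does it end? The path closes with a reaction energy of -47.3 kcal/mol at M06-2X/def2-TZVP//B3LYP-D3(BJ)/def2-SVP in the gas phase, in electronic energy, between the minima at the two ends of the path.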